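`C[C:7]1=[C:5](C2CCC2)[CH2:9][C:8](=O)[O:4][CH2:1]1>>C[C:7]([C:5](C1CCC1)=[CH2:9])=[CH2:1].O=[C:8]=[O:4]`

`CC(=O)O[C:5]1=[C:7](C)[CH2:1][O:4][C:8](=O)[CH2:9]1>>CC(=O)O[C:5]([C:7](C)=[CH2:1])=[CH2:9].O=[C:8]=[O:4]`

Read from left to right, both reactions drawn here are of one class: each is a retro-hetero-Diels-Alder loss of carbon dioxide from a 3,6-dihydro-2-pyranone to a diene.

The single change between the two structures is the group on C5: a cyclobutyl ring in the cyclobutyl member, and an acetoxy group, bonded through its ester oxygen, in the acetoxy member. Everything else in the two reactants is identical. Each reactant is a six-membered cyclic ester. Its ring runs from the methylene carbon C1 through O4 to the carbonyl carbon C8, on to the methylene carbon C9, then through C5 and C7 and back to C1. C5 and C7 share the ring double bond, and C7 carries a methyl group. In both reactions two ring bonds break, C9-C8 and C1-O4, and the ring opens into two fragments. C9-C5 rises to a double bond, C7-C1 rises to a double bond, O4-C8 rises to a double bond, and C5-C7 drops to a single bond. C5, the atom with the changed group, keeps all three of its neighbours, both of its ring bonds change order, and it stands next to C9, whose bond to C8 breaks. The products are carbon dioxide, built from C8, O4 and the carbonyl oxygen, and a diene with the chain C1, C7, C5, C9, bearing the methyl group on C7 and the changed group on C5.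

The level and the medium stay the same throughout: B3LYP-D3(BJ)/def2-SVP, in the gas phase; either member's barrier starts from the reactant at its lowest located minimum; both kinds of energy are computed on one set of geometries, optimised at B3LYP-D3(BJ)/def2-SVP, with the harmonic frequencies from there; which barrier is the lower is said only for gaps over 1.0 kcal/mol; 298.15 K and 1 atm, ideal gas, are the conditions of the free energies.

In electronic energy the barrier is 38.1 kcal/mol for the cyclobutyl member and 39.4 kcal/mol for the acetoxy member; between the two lies a gap of 1.3 kcal/mol, the cyclobutyl member being the lower.

In free energy the calculation gives 36.0 kcal/mol for the cyclobutyl member and 37.3 kcal/mol for the acetoxy member: the cyclobutyl member has the lower barrier, by 1.3 kcal/mol.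

The change from electronic energy to free energy moves the cyclobutyl member's barrier by -2.1 kcal/mol and the acetoxy member's by -2.1 kcal/mol: taken as the acetoxy member's barrier less the cyclobutyl member's, the gap is +1.3 kcal/mol before the change and after, the same to the tenth.

Over 387 counted pairs, made of 306 reactions of this class, a single barrier moves by a median of 2.1 kcal/mol, the gap of a pair by a median of 0.5 kcal/mol, signs left aside; eight of ten gaps stay within 1.1 kcal/mol; where the gap is called in electronic energy, in 267 pairs, the order holds in free energy in 242, turns in 1 and is too close to call in 24; the count takes in this pair too.

When a further pair of the class is taken up, take the gap in electronic energy as the estimate of the gap in free energy, usually to within 1.1 kcal/mol; a barrier by itself moves by 2.1 kcal/mol in the median, at least twice as far as a gap (0.5 kcal/mol); the 1.1 kcal/mol comes from the spread of the gaps' moves and says nothing of the error of the harmonic treatment.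

This pair's gap moves by 0.0 kcal/mol, within the allowance of 1.1 kcal/mol; the order of the two holds, with the cyclobutyl member the lower in electronic energy as in free energy.

How often such an estimate holds was counted on some computed cases of the class; for further cases it may hold less often.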